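`[RhH:5]<-1(<-[C-:1]#[O+])(<-[CH2:3]=[CH:2]1CCOC(=O)c1c(C)nc2c(c1N)cnn2CCCCC)(<-[C-]#[O+])<-[P](C(C)(C)C)(C(C)(C)C)C(C)(C)C`

My organic partner is a terminal alkene, C2-C3, held side-on by Rh5. From C2 a short methylene chain runs to an ester oxygen. The ester sits on a pyridine ring fused to a pyrazole ring. Methyl and amino groups flank the ester, and a pentyl group sits on a ring nitrogen. I lay out the whole step. `[RhH:5]<-1(<-[C-:1]#[O+])(<-[CH2:3]=[CH:2]1CCOC(=O)c1c(C)nc2c(c1N)cnn2CCCCC)(<-[C-]#[O+])<-[P](C(C)(C)C)(C(C)(C)C)C(C)(C)C>>[Rh:5](<-[C-:1]#[O+])(<-[P](C(C)(C)C)(C(C)(C)C)C(C)(C)C)([C@H:2](CCOC(=O)c1c(c2c(n(nc2)CCCCC)nc1C)N)[CH3:3])<-[C-]#[O+]` What happens here is a hydride shift from rhodium to the end carbon of a bound alkene. At the start Rh5 holds tri-tert-butylphosphine and two carbon monoxide ligands. The hydride H5 and the alkene complete the set around the metal. By the drawing, C3-H5 forms, and Rh5-H5 and Rh5-C3 break. The alkene starts turned across the bond from Rh5 to H5 and must line up on the way. One arrangement of the ligands was computed. OrbMol v2 (a neural network potential) produced geometries and energies.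

The forecaster saw the structures, the kind of step and a remark on the starting form, and no number. It judged the metal saturated and reasoned that the alkene had to turn until C2, C3, Rh5 and H5 shared a plane. It thought that turn would carry a real cost, as it mistakenly took the carbon monoxide ligands to hold the alkene firmly, when in fact they compete with it for the metal's back-donation, and as the hydride also had to move toward the alkene. It saw that transfer to C3 left Rh5 on the substituted carbon C2, with the chain beside a crowded metal, and it thought the very bulky phosphine would penalise that orientation, though the same phosphine strained the start and offset part of the penalty. It set aside the remote ester and fused rings as having little electronic effect on a simple alkene. It weighed the ease of hydride migration on rhodium against an unsaturated alkyl product that gained little, and it settled on a moderate barrier with the turn included. It pictured an early saddle point, with the metal-hydride bond stretched only slightly and the gap from C3 to H5 still wide.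

Now I test that forecast against the calculation. OrbMol v2 was fitted to ωB97M-V/def2-TZVPD; a small network taught at that level on similar steps corrected the electronic energies. I take the energies first. Values are gas-phase electronic energy, counted from the starting minimum. The step needs a 16.6 kcal/mol barrier. The path started from a single initial conformer. The guess for the barrier, 13.0 kcal/mol, lay 3.6 kcal/mol too low. End minus start comes to -0.4 kcal/mol, and the two count as level. I add one bookkeeping note about the energies. Electronic energies hold no zero-point energy, and a hydrogen moves in this step. Where does H5 sit at the saddle point? Rh5-H5 is 1.55 Å at the start and 1.61 Å at the saddle point. For Rh5-H5 at the saddle point the forecast came to 1.63 Å, 0.02 Å too long. C3-H5 moves from 1.56 Å at the saddle point to 1.09 Å at the end. The guess for C3-H5 at the saddle point, 1.72 Å, turned out 0.16 Å too long. The angle Rh5-H5-C3 measures 90° at the saddle. Then I look at how the alkene stays on the metal. Rh5-C3 is 2.24 Å in the transition structure, and at the saddle point Rh5-C2 is 2.13 Å. C2-C3 is 1.39 Å at the start, 1.43 Å at the saddle point and 1.53 Å at the end. C1 belongs to a carbon monoxide ligand, and I finish there. Rh5-C1 goes from 1.92 Å at the start to 1.95 Å at the saddle point.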